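`CNC(=O)c1ccc2c(c1)[n:7][c:4](-[c:6]1[c:9](ccc[cH:3]1)-[c:8]1ccc(cc1C)C)[n:1]2[CH2:2]C`

The moving part is the C4-C6 bond, which ties the imidazole carbon of a benzimidazole to a benzene ring. Here is the whole molecule, with the methyl amide on the fused benzene ring sitting well away from that bond: `CNC(=O)c1ccc2c(c1)[n:7][c:4](-[c:6]1[c:9](ccc[cH:3]1)-[c:8]1ccc(cc1C)C)[n:1]2[CH2:2]C`

The step is a turn around the bond that joins two aromatic rings, through the flat form. Next to the axis, C9 bears an aryl ring, C3 bears a hydrogen, N1 bears a methylene carbon and N7 is bare. Going through the plane brings N1 past C3 and N7 past C9. The coordinates and energies were computed with OrbMol v2 (a neural network potential).

Looking only at the drawing, the forecaster first picked out the bond from C4 to C6 and judged the flat form to be the point of greatest cost along the turn. On the N1 side the forecaster reasoned that the methylene hydrogens of the ethyl group, H2 among them, would crowd H3 badly, the familiar clash of a substituted nitrogen beside a twisted aryl ring. On the other side N7 seemed small, having only a lone pair, but the forecaster pictured the dimethylphenyl ring standing roughly perpendicular and pressing C8 and its pi cloud against that lone pair, at a similar cost or a little more. With both sides clashing at once, the central ring could not slide away from either, so the forecaster added the costs, then softened the total for angle opening at C4 and C6 and some out-of-plane bending. This flat form looked like the easier passage, as the ethyl group met a hydrogen rather than the aryl ring. The forecaster also thought the start gained from the dimethylphenyl ring lying over the benzimidazole face, an attraction lost on turning that added a little to the barrier. From all this the forecaster settled on a strongly twisted start and put a figure on the barrier.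

Time to set the calculation against that forecast, starting with the energy. How tall did the barrier turn out? Counting starts at the starting form, with gas-phase electronic energy. The path tops out at a saddle point 8.4 kcal/mol above the start. The path was followed from one initial conformer. For the barrier the guess was 9.0 kcal/mol, 0.6 kcal/mol too high. The end lies at 0.7 kcal/mol against the start, which counts as level.

Now the shape of the path, beginning with the angle that does the moving. At the saddle point the twist about C4-C6 comes to 2°; it is about 70° in the first minimum and about 55° in the second minimum. The guess for the twist at the start, 58°, lay about 12° too narrow. The torsion angle N1-C4-C6-C9 measures 177° at the saddle. Bond and angle data come after that. C4-C6 runs from 1.48 Å through 1.49 Å at the saddle to 1.48 Å. In the first minimum the angle C4-C6-C9 is 121°, at the saddle point 120°, in the second minimum 121°. The potential was trained to match ωB97M-V in def2-TZVPD.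

Now the contacts, taken in order. At the saddle point, where N1 meets C3, H2···H3 is down to 1.82 Å. Where N7 passes C9, the nearest approach is N7···C8 at 2.71 Å. That leaves the other way round. The passage with N1 facing C9 was not computed.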